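`Br[C:9]#[N+:8][O-:6].C/[N:4]=[CH:1]/CC(F)(F)F`

Bonds to make are C9-N4 and O6-C1, with none to break outright: `Br[C:9]#[N+:8][O-:6].C/[N:4]=[CH:1]/CC(F)(F)F>>C[N:4]1[C:9](Br)=[N:8][O:6][C@@H:1]1CC(F)(F)F`. The step drawn here, read from left to right, is a 1,3-dipolar cycloaddition of a nitrile oxide to an imine. The nitrile oxide `[O-:6][N+:8]#[C:9]Br` brings three atoms: C9, which carries bromine and is triple-bonded to N8; N8, with the formal plus charge; and O6, with the formal minus charge. The imine `C/[N:4]=[CH:1]/CC(F)(F)F` brings the double bond N4-C1, with a methyl group on N4 and, on C1, one hydrogen and a methylene that ends in a trifluoromethyl group. C9-N8 becomes a double bond and N4-C1 drops to a single bond. The product `C[N:4]1[C:9](Br)=[N:8][O:6][C@@H:1]1CC(F)(F)F` holds a new five-membered ring with the formal charges gone: C9 now bears bromine, N4 and N8, while C1, a stereocentre, bears O6, N4, one hydrogen and the side chain. The geometries come from B3LYP-D3(BJ)/def2-SVP; the barriers, electronic energies in the gas phase, count from the separated molecules. This step's barrier reads 11.7 kcal/mol at B3LYP/def2-SVP and 4.6 kcal/mol at B3LYP-D3(BJ)/def2-SVP, a move by -7.1 kcal/mol. Among the 72 steps of its class computed alike the median move is -7.6 kcal/mol; between -8.8 kcal/mol and -5.9 kcal/mol lie eight of ten: this step lies inside that span. Take the barrier at B3LYP/def2-SVP of a next step computed alike and add the median of its class; the barrier at B3LYP-D3(BJ)/def2-SVP should lie within 1.7 kcal/mol of that: eight of ten or more of the counted steps lay inside. Left as it stands, this step's 11.7 kcal/mol at B3LYP/def2-SVP lies 7.1 kcal/mol from its barrier at B3LYP-D3(BJ)/def2-SVP; adding the median gives 4.1 kcal/mol and leaves 0.5 kcal/mol: within the allowance. The 72 steps counted include this step.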